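`C=[C:3]=[C:2]([OH:1])[CH:4]=[C:5]=[NH:6]`

The bonds change within a ring of four atoms: O1, C2, C4 and C5. In the reactant `C=[C:3]=[C:2]([OH:1])[CH:4]=[C:5]=[NH:6]` the hydroxyl oxygen O1 is bonded to C2, C2 is bonded to C4, and C4 is bonded to C5. The ring is closed only when O1 also touches C5.

Which bonds have to form and which have to break? In the product `[H]/[N:6]=[C:5](\[OH:1])[CH:4]=[C:2]=[C:3]=C` the hydroxyl group sits on C5. So C5-O1 forms and O1-C2 breaks, while O1 keeps its hydrogen in both drawings.

What sits around the reacting atoms? C2 carries the allene unit through C3, and C5 carries the imine nitrogen N6 as part of a cumulated chain. In the drawings C5-C4 drops to a single bond and C4-C2 rises to a double bond. The cumulated chain thus stands on the nitrogen side in the reactant and on the carbon side in the product.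

How does the oxygen sit between its two carbons at the saddle point? The calculation gives this geometry: O1-C2 at the transition state, 1.80 Å, is longer than C5-O1, 1.74 Å.

How far has each oxygen bond come? For what is meant here, by bond order is meant the Wiberg bond order in the IAO basis, by charge the IAO charge, at B3LYP-D3(BJ)/def2-SVP on the data set's geometries. The calculation finds that C5-O1 has made 51% of its change in bond order at the transition state, and that O1-C2 has made 50% of its change in bond order. For the oxygen bonds it gives a C5-O1 bond order of 0.55 and an O1-C2 bond order of 0.52.

What of the carbon frame of the ring? There the calculation gives a C5-C4 bond order of 1.30 and a C4-C2 bond order of 1.33.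

Which side does the saddle point look like? By the calculation, this is a central transition state, with a synchronicity of 0.98 at the transition state.

How is charge spread over the three atoms that hold the hydroxyl group? The calculation puts O1 with a charge of -0.47 e at the transition state, between C5 with a charge of 0.32 e and C2 with a charge of 0.16 e.

How high is the barrier? For the energies, the level is B3LYP-D3/TZVP in the gas phase and the energies are given in electronic energy, unless something else is named; a barrier is counted from the reactant as the data set optimised it on its own. The energies are the RGD1 data set's own, at B3LYP-D3/TZVP; the set assigned the saddle point to this reaction with a trained classifier and reports no path followed from it at a DFT level; bond orders and charges are ours, at B3LYP-D3(BJ)/def2-SVP on the data set's geometries. The calculation gives a 50.9 kcal/mol barrier in electronic energy at B3LYP-D3/TZVP in the gas phase (above the reactant as the data set optimised it on its own).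

How do the two sides compare? The calculation gives a reaction energy of -11.7 kcal/mol in electronic energy at B3LYP-D3/TZVP in the gas phase (between the molecules of the two sides, each as the data set optimised it on its own).

And the way back? For that direction the calculation gives a reverse barrier of 62.6 kcal/mol in electronic energy at B3LYP-D3/TZVP in the gas phase (above the product as the data set optimised it on its own).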